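`FC(F)(F)[CH:10]=[CH2:5].O=[N+]([O-])c1cccc([C:1](=[O:7])[O:3][OH:8])c1>>FC(F)(F)[C@H:10]1[CH2:5][O:8]1.O=[N+]([O-])c1cccc([C:1]([OH:7])=[O:3])c1`

`N#CC[CH:10]=[CH2:5].O=[N+]([O-])c1cccc([C:1](=[O:7])[O:3][OH:8])c1>>N#CC[C@H:10]1[CH2:5][O:8]1.O=[N+]([O-])c1cccc([C:1]([OH:7])=[O:3])c1`

The two reactions shown share their class: either one, taken from left to right as drawn, is an epoxidation of an alkene by a peracid (the Prilezhaev reaction).

Same in both: the peracid on the left-hand side, an aromatic ring carrying a nitro group and a peroxy acid group. In that group C1 has a double bond to O7 and a single bond to O3, and the chain runs on through O8-O3 and O8-H8. Same on the right-hand side: the carboxylic acid with that ring, and an epoxide, a three-membered ring of C5, C10 and O8. The other partner on the left-hand side is an alkene with a double bond between C10 and C5, where C5 is a methylene end.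

In both reactions three bonds are new on the right-hand side: C5-O8 and C10-O8 close the epoxide, and H8-O7 makes O7 the hydroxyl oxygen of the acid. Two are gone: O8-H8 and O8-O3. C5-C10 drops to a single bond, C1-O7 drops to a single bond, and O3-C1 rises to a double bond.

The one changed group stands on C10, an atom whose bonds change. In the trifluoromethyl member it is a carbon bearing three fluorines, bonded directly to C10: an alkene carbon on the left-hand side, an epoxide ring carbon on the right-hand side. In the cyanomethyl member a methylene is bonded to C10 on both sides. The cyano group hangs on that methylene, one atom away from C10.

The same structures, those optimised at B3LYP-D3(BJ)/def2-SVP, are used at both levels; a reaction energy is, for both members, the difference between the separate, relaxed molecules of the two sides, left-hand side subtracted from right-hand side; two reaction energies within 1.0 kcal/mol of each other are too close to call; otherwise the more negative one is named as the lower; gas phase and electronic energy are common to the four reaction energies.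

At B3LYP/def2-SVP the trifluoromethyl member shows a reaction energy of -48.5 kcal/mol, the cyanomethyl member one of -49.9 kcal/mol; the cyanomethyl member's reaction energy is the lower of the two, by 1.4 kcal/mol.

Taken at B3LYP-D3(BJ)/def2-SVP, the reaction energy is -48.3 kcal/mol in the trifluoromethyl member's case and -49.3 kcal/mol in the cyanomethyl member's: a difference of 1.0 kcal/mol, too close to call.

The cyanomethyl member's reaction energy less the trifluoromethyl member's equals the energy of an exchange on paper, in which the cyanomethyl member's reaction runs forwards and the trifluoromethyl member's backwards.

The trifluoromethyl member's reaction energy shifts by +0.2 kcal/mol between B3LYP/def2-SVP and B3LYP-D3(BJ)/def2-SVP; the cyanomethyl member's shifts by +0.6 kcal/mol; that takes the difference from -1.4 kcal/mol to -1.0 kcal/mol: a change of 0.4 kcal/mol.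

Within the class (756 counted pairs from 492 reactions), the median shift of a reaction energy is 0.1 kcal/mol in size, the median change of a difference 0.1 kcal/mol; eight in ten differences change by 0.2 kcal/mol or less; ranking is possible at B3LYP/def2-SVP for 426 pairs: at B3LYP-D3(BJ)/def2-SVP the ranking comes out the same in 410, opposite in none, too close to call in 16; this pair was itself counted for the class.

On a further pair from this class, take the difference at B3LYP-D3(BJ)/def2-SVP to be its value at B3LYP/def2-SVP: within 0.2 kcal/mol of that value eight times out of ten; in 410 of the 426 ranked pairs the lower member stays the same; in this class one reaction energy alone shifts no more than a difference changes: 0.1 kcal/mol against 0.1 kcal/mol in the median; the counts compare one setting with the other and give no verdict on either level.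

Held against that rule, this pair's difference changes by 0.4 kcal/mol, outside the rule's 0.2 kcal/mol; the cyanomethyl member lies lower at B3LYP/def2-SVP, while at B3LYP-D3(BJ)/def2-SVP no lower member can be named.

How often such an estimate holds was counted on some computed cases of the class; for further cases it may hold less often.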